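`C[N-:4][N+:9]#[C:6]c1ccc(F)cc1.Br[C:5]#[CH:7]`

As drawn, the left-hand molecule carries a methyl group on N4 and a fluorophenyl ring on C6, and the right-hand molecule carries bromine on C5 and a hydrogen on C7: `C[N-:4][N+:9]#[C:6]c1ccc(F)cc1.Br[C:5]#[CH:7]>>C[n:4]1[n:9][c:6](-c2ccc(F)cc2)[c:5](Br)[cH:7]1`. As drawn, from left to right, this step is a 1,3-dipolar cycloaddition of a nitrile imine to an alkyne.

The nitrile imine, `C[N-:4][N+:9]#[C:6]c1ccc(F)cc1`, is a chain that runs from the methyl group through N4 and N9 to C6. N4 bears the formal negative charge and N9 the formal positive charge. N9 is joined to C6 by a triple bond and carries no substituent of its own. Beyond N9, C6 bears the fluorophenyl ring, in which the fluorine stands para to the ring carbon bonded to C6. The alkyne, `[CH:7]#[C:5]Br`, is a bromoalkyne: its triple bond, C5-C7, has bromine at one end and hydrogen at the other.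

Two bonds form between the two molecules. C6-C5 joins the aryl-bearing carbon of the nitrile imine to the bromine-bearing carbon of the alkyne, and N4-C7 joins the methyl-bearing nitrogen to the hydrogen-bearing carbon of the alkyne. No bond is drawn as breaking. The two triple bonds, C6-N9 and C5-C7, are each drawn in the product as bonds of the new ring, and neither remains a triple bond. That five-membered ring, in `C[n:4]1[cH:7][c:5](Br)[c:6](-c2ccc(F)cc2)[n:9]1`, holds N4, N9, C6, C5 and C7 and carries no formal charge; N4 keeps the methyl group, C6 the fluorophenyl ring, C5 the bromine and C7 the hydrogen.

The geometries come from B3LYP-D3(BJ)/def2-SVP; the barriers, electronic energies in the gas phase, count from the separated molecules. At M06-2X/def2-TZVP this step's barrier is 9.0 kcal/mol, at ωB97M-V/def2-TZVP 7.8 kcal/mol: a move by -1.2 kcal/mol. Among the 103 steps of its class computed alike the median move is -1.5 kcal/mol; between -2.1 kcal/mol and -1.1 kcal/mol lie eight of ten: this step lies inside that span. In eight of ten or more of these steps the class's median, added to the barrier at M06-2X/def2-TZVP, gave the barrier at ωB97M-V/def2-TZVP to within 0.6 kcal/mol: on a next step of the class computed alike allow for that much. On this step itself 9.0 kcal/mol with the median added gives 7.5 kcal/mol, 0.3 kcal/mol from the 7.8 kcal/mol at ωB97M-V/def2-TZVP: within that allowance; with nothing added the two barriers lie 1.2 kcal/mol apart; this step is itself among the 103 steps counted.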